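The structures of this case can be read before anything is computed: `C[C:9](=[O:3])[C@@H:8](C1OCCO1)[SiH:5](C)C>>C/[C:9]([O:3][SiH:5](C)C)=[CH:8]/C1OCCO1`. In the reactant `C[C:9](=[O:3])[C@@H:8](C1OCCO1)[SiH:5](C)C`, C9 is a carbonyl carbon: it carries a methyl group, the double bond to O3 and a single bond to C8. C8 is the carbon next to that carbonyl group, and it carries four different substituents: C9, one hydrogen, the dimethylsilyl group through Si5, and an acetal carbon. The drawing fixes the configuration at this centre. The acetal carbon lies between the two oxygens of a dioxolane ring. That ring has five members, three carbons and two oxygens. Si5 carries two methyl groups and one hydrogen besides its bond to C8. O3 is bonded to C9 alone.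

As drawn, from left to right, this step is a 1,3-shift of a silyl group from carbon to oxygen.

The reactant is thus a ketone with silicon on the carbon next to the carbonyl group, and the product `C/[C:9](=[CH:8]/C1OCCO1)[O:3][SiH:5](C)C` is a silyl enol ether. Four atoms take part in the bond changes, and in the reactant they form the chain Si5, C8, C9, O3. Si5-O3 forms and Si5-C8 breaks. These are the only two bonds drawn as made or lost. Along the same chain, C8-C9 rises to a double bond and C9-O3 drops to a single bond. In the product, O3 bridges C9 and Si5. C8 now carries three substituents: its hydrogen, the acetal carbon and the double bond to C9. The stereocentre of the reactant is gone. The product's double bond is drawn with a defined geometry: the methyl group on C9 and the acetal carbon on C8 stand trans to each other. The silicon atom keeps its two methyl groups and its hydrogen while its partner changes from carbon to oxygen. The dioxolane ring and the methyl group on the carbonyl carbon appear on both sides as they were drawn.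

Counted from the minimum at the reactant end of the path, the energies are electronic, at B3LYP-D3(BJ)/def2-SVP in the gas phase; how far a bond has come is measured by the share made of its change in Wiberg bond order from end to end of the path. This step's barrier is 34.5 kcal/mol and its reaction energy -5.8 kcal/mol. At the saddle point Si5-O3 measures 1.99 Å (bond order 0.40) and Si5-C8 measures 2.31 Å (bond order 0.37). On the mean the two forming and breaking bonds have come 54% of their way at the saddle point; the 143 steps of its class computed alike show a median of 54%, eight of ten between 52% and 55%: this step lies at that median. Of these steps the half with a reaction energy of -8.2 kcal/mol or under has its saddle points at a median of 53%, the other half at 54%: within a point of each other: in this class the two halves do not part; this step is of the less downhill half. The 159 classes computed alike, cut in three by their median reaction energies: in the most downhill third (-108.0 kcal/mol to -34.6 kcal/mol) the classes' saddle points lie at a median of 26%, in the middle third at 39%, in the third at the uphill end (-9.5 kcal/mol to +38.3 kcal/mol) at 51%; this step's class, at -8.2 kcal/mol, is of the last third; for related steps textbooks know this direction, the more downhill the earlier the saddle point, as the Hammond postulate. Eight of ten or more of the steps of this step's class keep within 2 points of its median; allow for as much on a next step of the class.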